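In `C=C/[CH:3]=[N+:8](/C)[O-:7].N#C/[CH:1]=[CH:9]/C#N>>C=C[C@H:3]1[N:8](C)[O:7][C@@H:9](C#N)[C@@H:1]1C#N`, two bonds have to be made: C3-C1 forms and O7-C9 forms. Nothing is drawn as breaking outright. C3-N8 drops to a single bond, and C1-C9 drops to a single bond.

Read the left-hand partner, `C=C/[CH:3]=[N+:8](/C)[O-:7]`, atom by atom. C3 carries one hydrogen and a vinyl group and is doubly bonded to N8. N8 carries a methyl group and the formal positive charge, and O7, bonded to N8, carries the formal negative charge. The other partner is `N#C/[CH:1]=[CH:9]/C#N`. C1 and C9 are joined by a double bond, and each of them bears one hydrogen and one cyano group.

The product, `C=C[C@H:3]1[N:8](C)[O:7][C@@H:9](C#N)[C@@H:1]1C#N`, is drawn with a five-membered ring. Going round it, C3 is bonded to N8, N8 to O7, O7 to C9, C9 to C1 and C1 back to C3. N8 carries no formal charge in it, and neither does O7. The vinyl group stays on C3, the methyl group stays on N8, and a cyano group stays on each of C9 and C1. As drawn, from left to right, this step is a 1,3-dipolar cycloaddition of a nitrone to an alkene.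

Now to the path itself, and to how its energies and bond orders are counted. Here the level is B3LYP-D3(BJ)/def2-SVP in the gas phase, energies are told in electronic energy and a barrier is measured from the complex of the two partners, save where something else is named. The bond orders are of Wiberg's kind, in the IAO basis.

Where does the transition state lie? 59% of the stretch of the path in which the bonds change lies before the transition state. Judged by how far the bond changes have come at the transition state, 50% on average (under 40% early, over 60% late), the transition state is central; the per cent of the stretch says where it lies on the way, which is another measure.

How high does the transition state stand? The calculation gives a barrier of 16.7 kcal/mol in electronic energy above the complex of the two partners at B3LYP-D3(BJ)/def2-SVP in the gas phase. Beside it stands a barrier of 15.7 kcal/mol in electronic energy above the complex of the two partners at ωB97M-V/def2-TZVP//B3LYP-D3(BJ)/def2-SVP in the gas phase.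

At that saddle point the atoms to look at are C3 and C1, then O7 and C9, the two pairs that end up bonded. At 59% of the stretch of the path in which the bonds change, the electronic energy at B3LYP-D3(BJ)/def2-SVP in the gas phase is 16.7 kcal/mol above the complex of the two partners, with C3-C1 at 2.07 Å (bond order 0.46), O7-C9 at 1.90 Å (0.50).

Do C3-C1 and O7-C9 change together or one after the other? Along the path O7-C9 and C3-C1 change together. At the transition state, O7-C9 and C3-C1 are about equally far along.

Which of the two reaches the middle of its change sooner? O7-C9 has made half of its change by 58% of the stretch of the path in which the bonds change, and C3-C1 has made half of its change by 59% of that stretch.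

Beyond the transition state, the same four atoms, C3, C1, O7 and C9, are the ones to look at. At 98% of the stretch of the path in which the bonds change, the electronic energy at B3LYP-D3(BJ)/def2-SVP in the gas phase is 0.1 kcal/mol below the complex of the two partners, with C3-C1 at 1.65 Å (bond order 0.86), O7-C9 at 1.53 Å (0.88). The path goes on beyond the point at 98% of that stretch: the energy there is still 3.6 kcal/mol above the minimum at the product end of the path. The step has a reaction energy of -3.7 kcal/mol in electronic energy between the minima at the two ends of the path at B3LYP-D3(BJ)/def2-SVP in the gas phase. On the same geometries the more reliable ωB97M-V/def2-TZVP gives this step a reaction energy of -15.2 kcal/mol.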